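Start at the methoxy group of `O(C)c1c2c([nH]cc2C(=O)[C:4](=[O:1])[N:3]2[CH2:2]CN(C(c3ccccc3)=O)C[CH2:5]2)c(nc1)-c1ncccn1`, molecule A, and walk along the fused pyridine and pyrrole core, which also carries a pyrimidine ring; from the pyrrole ring a ketone carbonyl leads to C4, which bears O1 and is bonded to N3 of a piperazine ring, whose far nitrogen carries a benzoyl group. Now start at the methoxy groups on the pyridine ring of `C[CH:11]([C:8]([N:9]1[CH2:6]C[C@@H]([CH2:10]1)[NH:7]c1ncnc2c1cc(s2)-c1cnc(OC)c(OC)c1)=[O:12])C`, molecule B, and pass through the thiophene fused to a pyrimidine, reaching the amino nitrogen that holds H7; that nitrogen is bonded to a pyrrolidine ring carbon, and the ring nitrogen N9 is bonded to C8, which bears O12 and C11, the centre of an isopropyl group. In each the step is a rotation around the bond from carbon to nitrogen in a tertiary amide. Both axes join a carbonyl carbon to a ring nitrogen, and that nitrogen sits between two ring methylene carbons. The neural network potential OrbMol v2 supplied the structures and energies. The neighbours differ: C4 is bonded to the ketone carbon and C8 to C11, and the ring carbon beside C10 in molecule B holds the amino nitrogen with H7. C5 and C2 of molecule A trade places: C5 is on the side of O1 before the turn, C2 after the turn. The drawing makes C5 and C2 of molecule A equivalent: the two ends differ only in how the rest is folded. At the saddle point C4-N3 of molecule A comes to 1.43 Å; it is 1.35 Å before the turn and 1.35 Å after the turn. OrbMol v2 stands in for ωB97M-V with def2-TZVPD. Before the turn C10 of molecule B stands on the side of O12, and after the turn C6 does. C8-N9 of molecule B goes from 1.37 Å before the turn to 1.44 Å in the transition state and to 1.36 Å after the turn. C8-C11 of molecule B turns as well on the way. Before the turn H7···O12 of molecule B is 3.0 Å, at the transition state 2.1 Å, after the turn 4.2 Å. The measure is gas-phase electronic energy, from the starting form. The two paths cross a saddle point 18.3 kcal/mol above the start for molecule A and demand a climb of 12.5 kcal/mol to the saddle point for molecule B. A single starting conformer stands behind each barrier. The second minimum of molecule A sits 1.2 kcal/mol above the first. Molecule A has the higher barrier, 5.8 kcal/mol above that of molecule B. The end of molecule B lies at 0.0 kcal/mol against the start, which counts as level. A single saddle point was found in each molecule, and more may exist. Keep both drawings in view: the piperazine with its benzoyl group on one side, the pyrrolidine with its amino-linked fused rings on the other. These are different molecules, so a gap in barrier need not come from the axis alone.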